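`C/[C:7]([C:2](O)=[O:4])=[C:8](/C)N`

On the double bond of this unsaturated acid, C7 carries a carboxylic acid group and a methyl group, and C8 carries an amino group and a methyl group: `C/[C:7]([C:2](O)=[O:4])=[C:8](/C)N>>C[C:7]1=[C:2](O)[O:4][C:8]1(C)N`. A class here gathers steps in which the same bonds change; in this step a carbon-oxygen bond forms, a carbon-carbon single bond becomes a double bond, a carbon-carbon double bond becomes a single bond and a carbon-oxygen double bond becomes a single bond; its fellow members are steps that start from one molecule, from a public data set, recomputed here. For the class it counts which bonds change and which of them share an atom, nothing else in the molecule; no member has more than 9 non-hydrogen atoms. The reactant `C/[C:8](N)=[C:7](/C)[C:2](=[O:4])O` is an open chain with no ring, and neither C7 nor C8 bears a hydrogen. Its carboxyl carbon C2 is bonded to C7, to a hydroxyl group and, by a double bond, to the carbonyl oxygen O4. Along the chain O4, C2, C7, C8, the two end atoms are O4 and C8, three bonds apart in the drawing, and this is the pair that becomes bonded. C8-O4 forms, C7-C8 drops to a single bond, C2-C7 rises to a double bond and C2-O4 drops to a single bond. At the saddle point the reacting atoms form a ring of four atoms. The product `C[C:7]1=[C:2](O)[O:4][C:8]1(C)N` holds a new four-membered ring of C7, C2, O4 and C8, with its one double bond now between C2 and C7. In it C8 is a saturated carbon bearing the amino group, its methyl group, C7 and the ring oxygen O4; C2 bears the hydroxyl group and O4; C7 bears its methyl group. The geometries come from B3LYP-D3(BJ)/def2-SVP; the barriers, electronic energies in the gas phase, count from the minimum at the reactant end of the path. 44.3 kcal/mol at M06-2X/def2-TZVP, 41.8 kcal/mol at ωB97M-V/def2-TZVP: this step's barrier moves by -2.5 kcal/mol between the two. Of its class 123 steps are computed alike: for them that move has a median of -2.5 kcal/mol, and eight of ten lie between -3.0 kcal/mol and -2.0 kcal/mol: this step lies inside that span. The barrier at ωB97M-V/def2-TZVP of a next step computed alike is estimated by its barrier at M06-2X/def2-TZVP with the class's median added, give or take 0.5 kcal/mol: of the steps counted, eight of ten or more bear that out. Two distances for this step: 2.5 kcal/mol between its barriers at M06-2X/def2-TZVP and at ωB97M-V/def2-TZVP as they stand, 0.0 kcal/mol once the median is added (41.8 kcal/mol): the latter is within the allowance. This step is one of the 123 steps counted.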